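I begin with what the forecaster could see: the structures, the bonds that change, the level and the medium. It could see no number of the calculation. Here is the step as drawn: `c1cccc(c1Sc1[nH][c:3](nc2ncnc-21)[Cl:1])C.C1C[NH:6]CC1>>[NH+:6]1(CCCC1)[c:3]1nc2-c(ncn2)c(Sc2c(cccc2)C)[nH]1.[Cl-:1]`

In kind, the step is an attack by a neutral amine on a heteroaryl carbon that carries chlorine.

I read the drawing. C3 carries the chlorine, and N6 is the pyrrolidine nitrogen. C3-N6 forms and C3-Cl1 breaks. Two neutral molecules go in, and a positively charged ring product and chloride come out.

Next I retell the forecaster's reasoning, one step at a time. The forecaster reasoned that nothing in the gas phase would offset the separating charge. The forecaster argued that a neutral amine displacing chloride would pay for this in the barrier. The forecaster judged C3 to be unusually activated between its two ring nitrogens. The forecaster thought addition would cost little in this high-energy ring system. Weak contacts from the ring hydrogen and the amine hydrogen to the departing chlorine should offset much of the cost of separating charge. The forecaster concluded that these gains would offset the cost only in part.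

The geometry came next. The forecaster reasoned that chloride could leave only once the ring had taken up the nucleophile. So C3-N6 should be substantially bonded at the transition state, but longer than a normal single bond. C3-Cl1 should be clearly stretched, because chloride departure was expected to carry the charge.

Now I turn to the calculation.

A neural network potential named OrbMol v2 gave the energies and structures. Gas-phase electronic energy is meant, counted from the separated molecules.

I take the height of the step. The computation gives a barrier that comes to 10.0 kcal/mol. The blind guess of 19.0 kcal/mol for the barrier proved 9.0 kcal/mol too high. The path began from one starting conformer.

I move to the bonds. Bond orders (Wiberg) and charges are from GFN2-xTB.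

I take the new bond. The saddle point has a C3-N6 length of 1.68 Å in the transition state. The forecast of 1.70 Å for C3-N6 was 0.02 Å too long. The same structure gives a bond order of 0.64 for C3-N6. In the product I read C3-N6 at 1.45 Å at the path's product end.

Now I take the bond to chlorine. The reactant has a C3-Cl1 length of 1.73 Å at the reactant end. The optimised saddle point shows a bond order of 0.77 for C3-Cl1 in the transition state, with C3-Cl1 at 1.90 Å at the saddle. The guess of 2.20 Å for C3-Cl1 proved 0.30 Å too long. The potential stands in for ωB97M-V with def2-TZVPD. The energy of the saddle point was lowered by three tenths of a kcal/mol, to agree with DFT on like steps.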